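The question: for the step `C[C:7](=[CH2:6])[CH:1]=[O:3].CN(C)[CH:5]=[CH2:2]>>CN(C)[C@@H:5]1[O:3][CH:1]=[C:7](C)[CH2:6][CH2:2]1`, how high is the barrier, and by how much does that number differ from one level of theory to another?

In `[CH2:6]=[C:7](C)[CH:1]=[O:3]`, C1 is an aldehyde carbon, double-bonded to O3 and joined to C7; C7 carries a methyl group and a double bond to the methylene end C6. In `[CH2:2]=[CH:5]N(C)C`, C5 carries the dimethylamino group and a double bond to the methylene end C2. The step drawn here, read from left to right, is a hetero-Diels-Alder reaction of a heterodiene with an alkene. Two bonds form: C6-C2 joins the two methylene ends, and O3-C5 joins the oxygen to the carbon with the amino group. C1-O3, C6-C7 and C2-C5 each drop to a single bond, and C7-C1 rises to a double bond. The product `C[C:7]1=[CH:1][O:3][C@@H:5](N(C)C)[CH2:2][CH2:6]1` is a six-membered ring with one oxygen in it; the dimethylamino group stands on C5, next to O3, and the methyl group on C7.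

At the saddle point the reacting atoms form a ring of six atoms, and its shape is exo, with the dimethylamino group as reference group. The saddle point and the minima on both sides were optimised at B3LYP-D3(BJ)/def2-SVP; each further level is a single point on those geometries. What does each further level do to the barrier? What is the barrier at each level? And what is the reaction energy at each?

For the numbers ahead, unless something else is named, an energy here is an electronic energy at B3LYP-D3(BJ)/def2-SVP in the gas phase and a barrier is counted from the separated molecules. Two of the further levels share a functional and differ in basis set, and they come first. With the first basis set, from B3LYP-D3(BJ)/def2-SVP to M06-2X/6-31G(d)//B3LYP-D3(BJ)/def2-SVP the barrier, counted from the separated molecules, rises by 3.4 kcal/mol; both barriers are in electronic energy in the gas phase. With the second basis set, from B3LYP-D3(BJ)/def2-SVP to M06-2X/def2-TZVP//B3LYP-D3(BJ)/def2-SVP the barrier, counted from the separated molecules, rises by 6.6 kcal/mol; both barriers are in electronic energy in the gas phase. Two further levels remain. For the first of them, from B3LYP-D3(BJ)/def2-SVP to PBE0-D3(BJ)/def2-TZVP//B3LYP-D3(BJ)/def2-SVP the barrier, counted from the separated molecules, rises by 1.3 kcal/mol; both barriers are in electronic energy in the gas phase. For the second, from B3LYP-D3(BJ)/def2-SVP to ωB97X-D/def2-TZVP//B3LYP-D3(BJ)/def2-SVP the barrier, counted from the separated molecules, rises by 6.9 kcal/mol; both barriers are in electronic energy in the gas phase.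

Now the barriers themselves, in the same order of levels. On the geometries optimised at B3LYP-D3(BJ)/def2-SVP, the saddle point's and those of the minima on both sides, the barrier in electronic energy above the separated molecules in the gas phase comes to 10.3 kcal/mol at B3LYP-D3(BJ)/def2-SVP, 13.7 kcal/mol at M06-2X/6-31G(d), 16.9 kcal/mol at M06-2X/def2-TZVP, 11.6 kcal/mol at PBE0-D3(BJ)/def2-TZVP and 17.2 kcal/mol at ωB97X-D/def2-TZVP.

The reaction energies remain, again in that order. The calculation arrives at a reaction energy that comes to -28.2 kcal/mol in electronic energy between the separate, relaxed molecules of the two sides at B3LYP-D3(BJ)/def2-SVP in the gas phase. Next comes a reaction energy that comes to -35.8 kcal/mol in electronic energy between the separate, relaxed molecules of the two sides at M06-2X/6-31G(d)//B3LYP-D3(BJ)/def2-SVP in the gas phase. Then there is a reaction energy that comes to -29.0 kcal/mol in electronic energy between the separate, relaxed molecules of the two sides at M06-2X/def2-TZVP//B3LYP-D3(BJ)/def2-SVP in the gas phase. After that stands a reaction energy that comes to -31.4 kcal/mol in electronic energy between the separate, relaxed molecules of the two sides at PBE0-D3(BJ)/def2-TZVP//B3LYP-D3(BJ)/def2-SVP in the gas phase. The final single point yields a reaction energy that comes to -27.3 kcal/mol in electronic energy between the separate, relaxed molecules of the two sides at ωB97X-D/def2-TZVP//B3LYP-D3(BJ)/def2-SVP in the gas phase.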